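Let us look at which groups stand on the reacting atoms in `O=C1CC[N+:2](=[CH2:1])[N-:3]1.CC(=O)N(C)[CH:8]=[CH2:5]>>CC(=O)N(C)[C@@H:8]1[CH2:1][N:2]2CCC(=O)[N:3]2[CH2:5]1`. C1 is a methylene end, doubly bonded to N2, the ring nitrogen with the positive charge. N3 carries the negative charge and is bonded to N2 and to the ring carbonyl carbon. The ring of this molecule has five atoms as drawn. On the other molecule C5 is a methylene end, and C8 carries a nitrogen with a methyl and an acetyl group. On our board C1-C8 and N3-C5 form, while C1-N2 drops to a single bond and C8-C5 drops to a single bond.

As drawn, from left to right, this step is a 1,3-dipolar cycloaddition of an azomethine imine to an alkene.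

So how high should the climb be, and how much energy should come out? The forecaster reasoned that this dipole is relatively stabilized and that the alkene is only moderately activated. It expected those two features to decide the height of the barrier. Next the forecaster reasoned that two new single bonds take the place of two pi bonds and that the charge separation of the dipole is quenched. It expected an exothermic step, and it thought the lost delocalization of the dipole should keep the release of energy in bounds.

Now we need energies. Here the level is ωB97M-V/def2-TZVP//B3LYP-D3(BJ)/def2-SVP in the gas phase, energies are told in electronic energy and a barrier is measured from the separated molecules, save where something else is named. The climb comes out as a 13.8 kcal/mol barrier above the separated molecules, in electronic energy at ωB97M-V/def2-TZVP//B3LYP-D3(BJ)/def2-SVP in the gas phase. The blind forecast of 12.5 kcal/mol for the barrier in electronic energy above the separated molecules at ωB97M-V/def2-TZVP//B3LYP-D3(BJ)/def2-SVP in the gas phase lies 1.3 kcal/mol under the calculated value and counts as a hit.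

Let us stay with this same saddle point and walk through the kinds of energy, still counting from the separated molecules. Our next rung is a 15.3 kcal/mol barrier above the separated molecules, in electronic energy with zero-point energy at ωB97M-V/def2-TZVP//B3LYP-D3(BJ)/def2-SVP in the gas phase. The enthalpy of activation is the heat content of the saddle point minus that of the starting molecules, with the zero-point and thermal energy included on each side. For that quantity the calculation has a 14.6 kcal/mol barrier above the separated molecules, in enthalpy at ωB97M-V/def2-TZVP//B3LYP-D3(BJ)/def2-SVP in the gas phase. Free energy comes next, and the plain harmonic treatment gives a 28.8 kcal/mol barrier above the separated molecules, in free energy (harmonic, 1 atm) at ωB97M-V/def2-TZVP//B3LYP-D3(BJ)/def2-SVP in the gas phase. Grimme's handling of the low modes gives a 29.4 kcal/mol barrier above the separated molecules, in free energy (low modes after Grimme, 1 atm) at ωB97M-V/def2-TZVP//B3LYP-D3(BJ)/def2-SVP in the gas phase. Changing the standard state gives a 26.9 kcal/mol barrier above the separated molecules, in free energy (harmonic, 1 M) at ωB97M-V/def2-TZVP//B3LYP-D3(BJ)/def2-SVP in the gas phase. With both changes in place we have a 27.5 kcal/mol barrier above the separated molecules, in free energy (low modes after Grimme, 1 M) at ωB97M-V/def2-TZVP//B3LYP-D3(BJ)/def2-SVP in the gas phase.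

Now let us move the zero of the count. The two partners also form a complex, and that minimum at the reactant end of the path is a starting point of its own. From there the calculation has a 21.4 kcal/mol barrier above the complex of the two partners, in electronic energy at ωB97M-V/def2-TZVP//B3LYP-D3(BJ)/def2-SVP in the gas phase. In enthalpy we write down a 20.7 kcal/mol barrier above the complex of the two partners, in enthalpy at ωB97M-V/def2-TZVP//B3LYP-D3(BJ)/def2-SVP in the gas phase. For free energy we write down a 25.4 kcal/mol barrier above the complex of the two partners, in free energy (harmonic, 1 M) at ωB97M-V/def2-TZVP//B3LYP-D3(BJ)/def2-SVP in the gas phase.

Where does the step lead? The product lies at a -38.8 kcal/mol reaction energy between the separate, relaxed molecules of the two sides, in electronic energy at ωB97M-V/def2-TZVP//B3LYP-D3(BJ)/def2-SVP in the gas phase. The blind forecast of -34.0 kcal/mol for the reaction energy in electronic energy between the separate, relaxed molecules of the two sides at ωB97M-V/def2-TZVP//B3LYP-D3(BJ)/def2-SVP in the gas phase lies 4.8 kcal/mol over the calculated value. The path itself spans a -31.0 kcal/mol reaction energy between the minima at the two ends of the path, in electronic energy at ωB97M-V/def2-TZVP//B3LYP-D3(BJ)/def2-SVP in the gas phase. The geometry level gives a -25.4 kcal/mol reaction energy between the minima at the two ends of the path, in electronic energy at B3LYP-D3(BJ)/def2-SVP in the gas phase.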